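`C[S@@:2](=[O:1])[C@H:6]1CC[CH2:9]1`

Student: What changes in this step from the left side to the right, and how far is its reaction energy corrected?

Tutor: Sulfur S2, with its oxygen O1, sits on ring carbon C6, and the next ring carbon, C9, is a methylene group that carries H9, in this reaction: `C[S@@:2](=[O:1])[C@H:6]1CC[CH2:9]1>>C[S:2][OH:1].C1C[CH:9]=[CH:6]1`. The step drawn here, read from left to right, is a sulfoxide syn elimination. The left side holds one molecule, `C[S@@](=O)C1CCC1`, a methyl sulfoxide on a four-membered carbon ring. The right side holds two molecules: `C[S:2][OH:1]`, which is methanesulfenic acid, and `[CH:9]1=[CH:6]CC1`, which is cyclobutene. O1 carries no hydrogen on the left. H9-O1 is the new single bond on the product side. H9-C9 is lost, and C6-S2 breaks as well. C9-C6 rises to a double bond in cyclobutene. The bond from sulfur to oxygen is drawn double on the left and single on the right. S2 is drawn as a stereocentre on the left, while the mark on C6 comes only from the atom labels, and neither bears a stereo mark on the right.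

Both reaction energies are differences between the separate, relaxed molecules of the two sides, product side less reactant side; a single level serves throughout, B3LYP-D3(BJ)/def2-SVP in the gas phase, for geometries and harmonic frequencies too; the class is one in which one molecule becomes two; each species counts as an ideal gas at 1 atm, 298.15 K. In electronic energy the reaction energy is 17.9 kcal/mol, in free energy 3.4 kcal/mol: this step's correction comes to -14.5 kcal/mol. The entropy term alone comes to -12.2 kcal/mol: two molecules move and turn freely where one did, and what was vibration is now free motion; the remaining -2.3 kcal/mol of the correction comes from zero-point energy and thermal enthalpy. Across all classes, over 8,144 computed steps in which one molecule becomes two (none larger than 24 non-hydrogen atoms), -15.1 kcal/mol is the median correction, and from -17.1 kcal/mol to -13.3 kcal/mol lie four in five; for a step whose class is not counted, that gives: electronic reaction energy less 15.1 kcal/mol, margin 2.0 kcal/mol. That margin comes from the steps counted, most of which lose a small molecule, and does not hold for every class: many steps that split a molecule take off about 18 kcal/mol. For the 93 steps counted in this class alone the correction has a median of -15.5 kcal/mol and spans -17.1 kcal/mol to -14.4 kcal/mol in four cases of five; the step told here stands inside that range. The class's rule gives a further step's reaction energy in free energy as its electronic reaction energy less 15.5 kcal/mol, give or take 1.6 kcal/mol, as far as that range reaches from the median; the two margins come from how far the corrections scatter; the error of the level itself is in neither. On this step the coarser rule gives 2.8 kcal/mol against 3.4 kcal/mol computed: 0.6 kcal/mol apart, inside the coarser rule's margin of 2.0 kcal/mol. The class's rule on this step: 17.9 kcal/mol less 15.5 kcal/mol gives 2.4 kcal/mol, 1.0 kcal/mol from the computed 3.4 kcal/mol, inside the class's margin of 1.6 kcal/mol; the nearer estimate is the coarser one.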